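Which groups sit at the reacting atoms? You can read them off the step as drawn: `C[C:7](=[CH2:8])[CH-:1][N+:5]#[C:4]c1ncco1>>C[C:7]1=[CH:1][N:5]=[C:4](c2ncco2)[CH2:8]1`. As drawn, from left to right, this step is a 1,5-electrocyclisation of a C-vinyl nitrile ylide. Start at C4: it carries an oxazole ring, bonded through the ring carbon that lies between the ring's oxygen and nitrogen, and its other partner is N5, through a triple bond. What about C8? It is a methylene end with two hydrogens, doubly bonded to C7, and C7 bears a methyl group and C1. C1 has one hydrogen and the formal negative charge, N5 has the formal positive charge, and these two atoms are bonded to each other. And the other side? The product is a neutral five-membered ring of four carbons and one nitrogen, with the oxazole ring as a substituent. Which bond is new? C4-C8 forms, and that closes the ring. Is any bond gone outright? None is: no pair of bonded atoms comes apart. You will see that C1-C7 rises to a double bond, C7-C8 drops to a single bond, and the triple bond at the nitrogen is a double bond in the product, where both formal charges are gone. Reaction energies are differences between the reactant and the product, each at its lowest located minimum; the geometries come from B3LYP-D3(BJ)/def2-SVP and stay the same at both levels; the energies are electronic, in the gas phase. This step's reaction energy is -47.5 kcal/mol at M06-2X/def2-TZVP and -50.6 kcal/mol at ωB97M-V/def2-TZVP; that is a shift of -3.1 kcal/mol. Among the 99 steps counted for this class, the median shift is -3.9 kcal/mol, with eight of ten between -4.2 kcal/mol and -3.2 kcal/mol; this step is among those counted and lies over that span. Given a further step of the class, the estimate of the reaction energy at ωB97M-V/def2-TZVP is the value at M06-2X/def2-TZVP less 3.9 kcal/mol, allowing 0.7 kcal/mol (how far the span above reaches from its median); the margin is on the shift between the two levels alone, not on how accurate either level is. On this step: -47.5 kcal/mol less 3.9 kcal/mol gives -51.4 kcal/mol, against -50.6 kcal/mol at ωB97M-V/def2-TZVP; 0.8 kcal/mol apart, outside the margin.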